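`C1CCC[C:1](=[O+:6][O-:7])CC1.C[OH:8]>>C[O:8][C:1]1([O:6][OH:7])CCCCCC1`

`C1CCC[C:1](=[O+:6][O-:7])CC1.[OH2:8]>>C1CCC[C:1]([O:6][OH:7])([OH:8])CC1`

The pair shown is made of two reactions of a single class: each time, from left to right as drawn, an addition of the O-H bond of a single water or alcohol molecule across a carbonyl oxide, computed in the gas phase.

Both reactions have the same carbonyl oxide on the left-hand side, built on a seven-membered carbon ring. Its ring atom C1 is double-bonded to O6, which bears a formal positive charge and carries the terminal O7 with a formal negative charge. Beside it stands methanol in the methyl member and water in the hydrogen member, each with the bond O8-H8. The right-hand side of each reaction is one neutral molecule, in which C1 carries O8 and a chain through O6 and O7 that ends in H8. In both members, C1-O8 forms and O7-H8 forms, which gives the right-hand side two bonds that the left-hand side lacks. O8-H8 breaks, and C1-O6 drops to a single bond. The one group that is changed is the group on O8: a methyl group in the methyl member, a further hydrogen atom in the hydrogen member. On the left-hand side, this group shares O8 with H8. On the right-hand side, it shares O8 with C1. On each side it therefore stands directly on an atom whose bonds change, and it is one atom away from C1 in the product.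

Gas phase and electronic energy are common to the four reaction energies; either member's reaction energy is a difference between the separate, relaxed molecules of the two sides: right-hand side less left-hand side; reaction energies are ranked with their signs, the more negative being the lower, and not ranked at 1.0 kcal/mol or less apart; reactants and products keep the structures optimised at B3LYP-D3(BJ)/def2-SVP, at whichever level their energy is computed.

Taken at B3LYP-D3(BJ)/def2-SVP, the reaction energy is -41.0 kcal/mol in the methyl member's case and -41.4 kcal/mol in the hydrogen member's, 0.4 kcal/mol from each other: no lower member is named.

For the reaction energy at ωB97M-V/def2-TZVP the calculation returns -41.0 kcal/mol for the methyl member and -39.8 kcal/mol for the hydrogen member: the methyl member is lower in reaction energy by 1.2 kcal/mol.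

The difference, the hydrogen member's reaction energy less the methyl member's, is what a formal exchange would cost or give: the hydrogen member's reaction forwards together with the methyl member's backwards.

Between B3LYP-D3(BJ)/def2-SVP and ωB97M-V/def2-TZVP the shifts in reaction energy are 0.0 kcal/mol for the methyl member, +1.6 kcal/mol for the hydrogen member; the difference reads -0.4 kcal/mol at B3LYP-D3(BJ)/def2-SVP and +1.2 kcal/mol at ωB97M-V/def2-TZVP and so changes by 1.6 kcal/mol.

For 156 counted pairs from 119 reactions of the class, the median shift of a reaction energy is 1.4 kcal/mol in size, the median change of a difference 1.1 kcal/mol; eight in ten differences change by 1.8 kcal/mol or less; for the 99 pairs that can be ranked at B3LYP-D3(BJ)/def2-SVP, the ranking at ωB97M-V/def2-TZVP is the same in 85, reversed in 1 and too close to call in 13; this pair is one of the pairs counted for the class.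

Given a further pair from this class, carry the difference at B3LYP-D3(BJ)/def2-SVP over unchanged; eight times out of ten the difference at ωB97M-V/def2-TZVP lies within 1.8 kcal/mol of that; in 85 of the 99 ranked pairs the lower member stays the same; one reaction energy alone shifts by 1.4 kcal/mol in the median, more than the 1.1 kcal/mol of a difference but short of double; agreement between the two settings is counted; the accuracy of either level is a separate matter.

This pair's own difference changes by 1.6 kcal/mol between the two settings, within the rule's 1.8 kcal/mol; no ranking can be given at B3LYP-D3(BJ)/def2-SVP; at ωB97M-V/def2-TZVP the methyl member is the lower.

How often such an estimate holds was counted on some computed cases of the class; for further cases it may hold less often.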